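The ketone `[CH3:4][CH2:2][C:3](C)(C)[C:1](C)=[O:8]` has a methyl group and the carbonyl oxygen O8 on C1, and the neighbouring carbon C3 is quaternary: beyond C1 it carries two methyl groups and an ethyl group. The reaction as drawn is `C[C:1](=[O:8])[C:3](C)(C)[CH2:2][CH3:4]>>[CH2:4]=[CH2:2].C[C:1]([OH:8])=[C:3](C)C`. In this step, as in every member of its class, a hydrogen-oxygen bond forms, a carbon-carbon bond breaks, a carbon-hydrogen bond breaks, two carbon-carbon single bonds become double bonds and a carbon-oxygen double bond becomes a single bond; the members are steps that start from one molecule, all from two public data sets and recomputed here. Membership goes by the changing bonds and by which of them share an atom, not by what else the molecule bears; the largest member has 10 non-hydrogen atoms. Within the ethyl group, the methylene carbon C2 is bonded to C3, and the terminal methyl carbon C4 holds H4 and two further hydrogens. The carbonyl oxygen O8 takes up H4 from C4: the C4-H4 bond breaks and the O8-H4 bond forms. The C3-C2 bond breaks as well, which separates the ethyl carbons from the rest of the skeleton. At the saddle point the reacting atoms form a ring of six atoms, running through C1, O8, H4, C4, C2 and C3. One molecule gives two products. In the first, ethene `[CH2:4]=[CH2:2]`, C2-C4 rises to a double bond, and each of these carbons bears two hydrogens. In the second, the enol `C[C:3](C)=[C:1](C)[OH:8]`, C1-C3 rises to a double bond and C1-O8 drops to a single bond; O8 is now a hydroxyl oxygen on C1, beside its methyl group, and C3 is an alkene carbon with two methyl groups. Counted from the minimum at the reactant end of the path: electronic energies, gas phase, geometries from B3LYP-D3(BJ)/def2-SVP throughout. 59.0 kcal/mol at M06-2X/def2-TZVP, 61.4 kcal/mol at ωB97M-V/def2-TZVP: this step's barrier moves by +2.4 kcal/mol between the two. Of its class 32 steps are computed alike: for them that move has a median of +2.1 kcal/mol, and eight of ten lie between +1.1 kcal/mol and +2.7 kcal/mol: this step lies inside that span. For a next step computed alike expect the barrier at ωB97M-V/def2-TZVP within 1.0 kcal/mol of its barrier at M06-2X/def2-TZVP plus the class's median: it held in eight of ten or more of these steps. With nothing added this step's barrier at M06-2X/def2-TZVP lies 2.4 kcal/mol from the one at ωB97M-V/def2-TZVP; the class's median brings it to 61.1 kcal/mol, which is 0.3 kcal/mol off: within the allowance. This step is itself among the 32 steps counted.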